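The diene `[CH2:3]=[CH:5][C:1](=[CH2:2])Br` carries its bromine on C1, an inner carbon of the four-carbon chain C2, C1, C5, C3. Both ends, C2 and C3, are plain methylene groups. The partner `O=C1[CH:7]=[CH:8]C(=O)C(F)=C1` is a six-membered ring with two carbonyl groups and two carbon-carbon double bonds. One of these double bonds bears the fluorine. The other, C8-C7, bears only hydrogen, and each of its carbons sits next to a carbonyl group. The carbonyl next to C8 is also the one next to the fluorinated carbon.

Which bonds must change to reach `O=C1C=C(F)C(=O)[C@@H:8]2[CH2:3][CH:5]=[C:1](Br)[CH2:2][C@H:7]12`? Two bonds form: C3-C8 and C2-C7. C3-C5, C1-C2 and C8-C7 each drop to a single bond, and C5-C1 rises to a double bond, so that the bromine ends on a ring double bond. The whole step, with labels, is `Br[C:1]([CH:5]=[CH2:3])=[CH2:2].O=C1C=C(F)C(=O)[CH:8]=[CH:7]1>>O=C1C=C(F)C(=O)[C@@H:8]2[CH2:3][CH:5]=[C:1](Br)[CH2:2][C@H:7]12`.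

What shape does the saddle point have? The reacting atoms form a ring of six atoms there, and the approach is endo. The saddle point and the minima on both sides were optimised at B3LYP-D3(BJ)/def2-SVP; each other level enters as a single point on those geometries.

How high is the barrier, and how does its value depend on the level named with it? A convention comes before any energy: what follows is electronic energy at B3LYP-D3(BJ)/def2-SVP in the gas phase wherever nothing else is named, with each barrier counted from the separated molecules.

What does the dispersion term of the geometry's own level do here? In the calculation, at B3LYP-D3(BJ)/def2-SVP, in electronic energy, the D3(BJ) dispersion term lowers the barrier, counted from the separated molecules, by 13.1 kcal/mol.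

What does the change to the remaining level bring? For this saddle point, set against B3LYP-D3(BJ)/def2-SVP, ωB97X-D/def2-TZVP//B3LYP-D3(BJ)/def2-SVP raises the barrier, counted from the separated molecules, by 8.2 kcal/mol, both in electronic energy in the gas phase.

Which barriers stand on either side of these shifts? The geometry's own level yields a 6.2 kcal/mol barrier in electronic energy above the separated molecules at B3LYP-D3(BJ)/def2-SVP in the gas phase. Next to it stands a 19.3 kcal/mol barrier in electronic energy above the separated molecules at B3LYP/def2-SVP//B3LYP-D3(BJ)/def2-SVP in the gas phase. The remaining single points give a 14.5 kcal/mol barrier in electronic energy above the separated molecules at ωB97X-D/def2-TZVP//B3LYP-D3(BJ)/def2-SVP in the gas phase.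

What does the step release between the two sides? The optimisation level has a reaction energy of -44.9 kcal/mol in electronic energy between the separate, relaxed molecules of the two sides at B3LYP-D3(BJ)/def2-SVP in the gas phase. Then comes a reaction energy of -35.8 kcal/mol in electronic energy between the separate, relaxed molecules of the two sides at B3LYP/def2-SVP//B3LYP-D3(BJ)/def2-SVP in the gas phase. The set closes with a reaction energy of -45.6 kcal/mol in electronic energy between the separate, relaxed molecules of the two sides at ωB97X-D/def2-TZVP//B3LYP-D3(BJ)/def2-SVP in the gas phase.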